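`Br[C:4]#[N+:1][O-:3].N#CC/[N:6]=[CH:5]/c1ccccc1>>N#CC[N:6]1[C:4](Br)=[N:1][O:3][C@H:5]1c1ccccc1` is the bromo member, `FC(F)(F)[C:4]#[N+:1][O-:3].N#CC/[N:6]=[CH:5]/c1ccccc1>>N#CC[N:6]1[C:4](C(F)(F)F)=[N:1][O:3][C@@H:5]1c1ccccc1` the trifluoromethyl member. One class holds both reactions shown: taken from left to right as drawn, either one is a 1,3-dipolar cycloaddition of a nitrile oxide to an imine.

One group separates the two structures: a bromine atom in the bromo member, a trifluoromethyl group in the trifluoromethyl member. On the left-hand side that group stands on C4, and on the right-hand side it stands on C4 again, now a ring atom. It therefore sits directly on an atom whose bonds change. In the trifluoromethyl member, the group's carbon is the atom joined to C4, and the three fluorines sit on that carbon.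

The left-hand side of each member holds two molecules. One is the nitrile oxide, the chain C4, N1, O3, with a triple bond C4-N1, a positive charge on N1 and a negative charge on O3. The other is the imine, the same molecule in both members, with a double bond N6-C5, a cyanomethyl group on N6, and a phenyl ring and a hydrogen on C5.

The right-hand side of each member holds one molecule, with a five-membered ring of N6, C4, N1, O3 and C5. Two bonds are new there: C4-N6 forms and O3-C5 forms. The triple bond C4-N1 is gone, and a double bond joins those two atoms. N6-C5 drops to a single bond. The charges on N1 and O3 are gone as well.

Which member has the lower, that is the more negative, reaction energy is said only for differences above 1.0 kcal/mol; reactants and products keep the structures optimised at B3LYP-D3(BJ)/def2-SVP, where their harmonic frequencies are computed as well; the level B3LYP-D3(BJ)/def2-SVP and the gas phase are common to the four reaction energies; either member's reaction energy is a difference between the separate, relaxed molecules of the two sides: right-hand side less left-hand side; free energy is meant at 298.15 K, with each molecule as an ideal gas at 1 atm; both reactions join two molecules into one; the entropy lost with the free motion of two molecules enters only the free energy, with a plus sign. In electronic energy the bromo member shows a reaction energy of -41.1 kcal/mol, the trifluoromethyl member one of -39.3 kcal/mol; the bromo member's reaction energy is the lower of the two, by 1.8 kcal/mol. Taken in free energy, the reaction energy is -25.2 kcal/mol in the bromo member's case and -21.2 kcal/mol in the trifluoromethyl member's; the two differ by 4.0 kcal/mol, with the bromo member the lower. Run the trifluoromethyl member's reaction forwards and the bromo member's backwards, on paper: the energy of that exchange is the trifluoromethyl member's reaction energy less the bromo member's. From electronic energy to free energy, +15.9 kcal/mol is the shift of the bromo member's reaction energy and +18.1 kcal/mol that of the trifluoromethyl member's; the difference was +1.8 kcal/mol and becomes +4.0 kcal/mol: a change of 2.2 kcal/mol. From 66 reactions of this class 79 pairs were formed and counted: the median shift of a reaction energy is 17.2 kcal/mol in size, the median change of a difference 0.8 kcal/mol; eight in ten differences change by 1.9 kcal/mol or less; a lower member can be named in electronic energy in 66 pairs: in free energy the same member is lower in 57, the other in none, and the call is too close in 9; this pair is part of that count. In the case of one more pair from this class, take the difference in free energy to be its value in electronic energy: within 1.9 kcal/mol of that value eight times out of ten; the lower member stays the lower in 57 of 66 pairs that can be ranked; single reaction energies are shifted at least twice as much, 17.2 kcal/mol against 0.8 kcal/mol in the median; the 1.9 kcal/mol reflects how the differences scatter, not how accurate the harmonic treatment is. This pair: a change of 2.2 kcal/mol in the difference, outside the 1.9 kcal/mol that covers eight pairs in ten; in electronic energy as in free energy, the lower reaction energy belongs to the bromo member.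

How often such an estimate holds was counted on some computed cases of the class; for further cases it may hold less often.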